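Student: When someone quotes the barrier of this rearrangement, which number do they mean?

Tutor: Begin with the bonds. In `CO[C:6]([CH2:3][O:9][CH:7]=[CH2:4])=[CH2:8]` the bond C4-C8 forms and the bond O9-C3 breaks. C7-O9 rises to a double bond, C3-C6 rises to a double bond, C4-C7 drops to a single bond, and C6-C8 drops to a single bond. The six reacting atoms close a ring at the saddle point, in the boat shape, and the product is `C=C(CCC=O)OC`. How high is that saddle point, and how does the answer depend on what is counted?

A convention comes before any value: unless something else is named, an energy here is an electronic energy at M06-2X/def2-TZVP on geometries from B3LYP-D3(BJ)/def2-SVP in the gas phase, and a barrier is counted from the reactant at its lowest located minimum. At this level the calculation gives a barrier of 41.5 kcal/mol.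

Zero-point energy is the vibrational energy that a molecule keeps even at absolute zero. At this level, going from electronic energy to electronic energy with zero-point energy lowers the barrier by 1.6 kcal/mol.

Enthalpy adds the thermal energy of motion at the chosen temperature. By the same calculation, going from electronic energy to enthalpy lowers the barrier by 2.0 kcal/mol.

Free energy brings in the entropy as well, here with every vibration treated as a harmonic oscillator. In this model, going from electronic energy to free energy (harmonic, 1 atm) moves the barrier by 0.6 kcal/mol, which counts as about the same.

The standard state is the pressure or concentration to which the entropy refers. At this level, going from electronic energy to free energy (harmonic, 1 M) moves the barrier by 0.6 kcal/mol, which counts as about the same.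

The second choice is the starting point. The path that leads back from the saddle point ends in a minimum of its own. Counted from there, the calculation gives a barrier of 36.3 kcal/mol in electronic energy above the minimum at the reactant end of the path at M06-2X/def2-TZVP//B3LYP-D3(BJ)/def2-SVP in the gas phase.

The third choice is the level of theory, with the geometry kept as it is. The calculations say that on this one geometry the barrier in electronic energy above the reactant at its lowest located minimum comes to 34.4 kcal/mol at B3LYP-D3(BJ)/def2-SVP, 43.5 kcal/mol at M06-2X/def2-SVP, 38.1 kcal/mol at PBE0-D3(BJ)/def2-SVP and 41.5 kcal/mol at M06-2X/def2-TZVP. Against the level of the geometry itself, going from B3LYP-D3(BJ)/def2-SVP to M06-2X/def2-SVP//B3LYP-D3(BJ)/def2-SVP raises the barrier by 9.1 kcal/mol, and going from B3LYP-D3(BJ)/def2-SVP to PBE0-D3(BJ)/def2-SVP//B3LYP-D3(BJ)/def2-SVP raises the barrier by 3.7 kcal/mol.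

One treatment remains, that of the soft vibrations. After Grimme, the entropy of each vibration is a blend of a harmonic oscillator's and a free rotor's, and the softer the vibration, the more of the rotor goes into it; zero-point energy and enthalpy stay harmonic. With this treatment the calculation gives a barrier of 40.6 kcal/mol in free energy (low modes after Grimme, 1 atm) above the reactant at its lowest located minimum at M06-2X/def2-TZVP//B3LYP-D3(BJ)/def2-SVP in the gas phase.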